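`COC(=O)C[S:8][O:4][CH2:6][C:2]#[C:5]C(=O)OC`

The bonds change in a ring of five atoms, S8, O4, C6, C2 and C5, in this step: `COC(=O)C[S:8][O:4][CH2:6][C:2]#[C:5]C(=O)OC>>COC(=O)C[S@:8]([C:5](C(=O)OC)=[C:2]=[CH2:6])=[O:4]`. The reactant is an open chain. S8 carries a single bond to O4 and a methylene group, and that methylene bears a methyl ester group. O4 is joined to C6, a methylene carbon with two hydrogens and no other group. C6 is joined to C2, and C2 is triple-bonded to C5, the alkyne carbon that bears the second methyl ester group. Across the ring, C5-S8 forms and C6-O4 breaks in the same step. O4-S8 rises to a double bond, C2-C6 rises to a double bond, and C5-C2 drops to a double bond. In the product S8 bears C5, O4 and the methylene group, and C2 is the middle carbon of a run of two double bonds that ends at C6, a methylene end. The numbers of 35 reactions of our own computing, each, as drawn, a [2,3]-sigmatropic rearrangement of a propargylic sulfenate to an allenyl sulfoxide, stand together on a card (a summary in numbers, counted over reactions of one class) of this reaction's class; they all start from a propargylic methanesulfenate with a group on the alkyne's end carbon or the carbon that bears oxygen, or a propargylic sulfenate with a group on the alkyne's end carbon and a CH2 group on sulfur. The setting: electronic energy, ωB97M-V/def2-TZVP//B3LYP-D3(BJ)/def2-SVP, the gas phase; a barrier is measured from the minimum at the reactant end of the path. The card's barriers: median 22.0 kcal/mol; eight in ten from 15.6 kcal/mol to 23.9 kcal/mol. How far the median of the others carries as an estimate, the members show: left out in turn and given it, they are missed by 1.9 kcal/mol on the mean; for 74% of them it lies within two kcal/mol. For this reaction, left out of the count, the card says 22.1 kcal/mol. The calculation on this reaction itself puts the barrier at 14.2 kcal/mol. That lies under the lower end of the span of the card's middle eight tenths. The estimate is 7.9 kcal/mol too high; this miss is larger than the card's mean error, 1.9 kcal/mol. At the saddle point, in eight of ten of the card's reactions C5-S8 measures between 2.08 Å and 2.57 Å; the card's estimate is 2.31 Å, the calculated length 2.08 Å; in eight of ten of the card's reactions C6-O4 measures between 1.77 Å and 1.97 Å; the card's estimate is 1.93 Å, the calculated length 1.77 Å.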